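Here is the problem on our whiteboard: `C=C(C)[C:7]#[N:1].C#[C:4][CH2:3][NH2:9]>>[NH:9]=[CH2:3].C#[C:4]/[C:7](C(=C)C)=[N:1]\[H]`. How high is the barrier of this step, and what is its reaction energy? We want the answer in the following convention. Bond orders (Wiberg, IAO basis) and IAO charges are ours, at B3LYP-D3(BJ)/def2-SVP on the geometries of the RGD1 data set. The saddle point and the energies are that set's own: electronic energies at B3LYP-D3/TZVP in the gas phase, each side as the set optimised it, each molecule on its own. The set assigned the saddle point to this reaction with a trained classifier, and it reports no path followed from it at a DFT level.

We begin with the drawn structures. One reactant, `C=C(C)[C:7]#[N:1]`, carries a cyano group, C7 and N1, on an alkene carbon. The other reactant, `C#[C:4][CH2:3][NH2:9]`, has a methylene carbon C3 between the alkyne carbon C4 and the amine nitrogen N9, which bears H9. In the products, C4 is bonded to C7 and the former H9 is bonded to N1, so C4-C7 forms and H9-N1 forms. C3-C4 breaks and N9-H9 breaks. What remains of the amine is `[CH2:3]=[NH:9]`, in which C3-N9 rises to a double bond, and the other product is the imine `[H]/N=C(\C#C)C(=C)C`, in which C7-N1 drops from a triple to a double bond.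

What kind of transition state holds these changes? The reacting atoms N1, C7, C4, C3, N9 and H9 form a ring of six atoms. How far has each bond come in that ring? For the carbon-carbon pair we read that C4-C7 stands at 75% of its change in bond order at the transition state, and C3-C4 stands at 54% of its change in bond order. For the hydrogen, H9-N1 stands at 38% of its change in bond order, and N9-H9 stands at 39% of its change in bond order. Which of the two new bonds has come further? C4-C7 is further along than H9-N1 at the transition state. Where does the saddle point lie overall? On average the four forming and breaking bonds stand at 51% of their change in bond order at the transition state, and this is a central transition state.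

Now, how high is it? The calculation gives a 54.3 kcal/mol barrier above the separate reactants. Next comes a reaction energy of 16.2 kcal/mol. For the way back, the computed figure is a reverse barrier of 38.0 kcal/mol above the separate products.

In short: a barrier of 54.3 kcal/mol above the separate reactants at B3LYP-D3/TZVP; a reaction energy of 16.2 kcal/mol at B3LYP-D3/TZVP.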